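A: Start from the drawn reactant, `C[CH2:4][CH2:1][CH:8]([NH2:6])[NH2:9]`. C8 carries two amino groups, N6 and N9, together with H8. Its neighbour C1 is a methylene, and C4 beyond it bears H4 and a methyl group.

B: And the products?

A: Three of them: `[NH2+:6]=[C-:8][NH2:9]`, `C[CH:4]=[CH2:1]` and `[H][H]`. C8-C1 breaks, C8-H8 breaks, C4-H4 breaks, and H4-H8 forms. C1-C4 rises to a double bond, and so does C8-N6 as drawn. What stays at C8 is a carbon with only its two nitrogens.

B: Which atoms make up the ring at the transition state?

A: H8, C8, C1, C4 and H4, five atoms. The nitrogens lie outside it.

B: What would one say from the structures alone?

A: The forecaster reasoned that H8 is hydride-like on its carbon between two amino groups, while H4 would have to leave as a proton-like partner. It thought that this pairing would ease the cost somewhat. The forecaster argued that three sigma bonds are given up for one sigma and one pi bond, and it judged the two-nitrogen carbon fragment to be costly. So the barrier was expected to exceed usual pericyclic values.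

B: And the position of the saddle point?

A: The forecaster judged the step to be strongly uphill, so the transition state should look like the products.

B: The sequence?

A: The forecaster expected C4-H4 to stretch before H4-H8 forms, since C8 would release H8 only once a partner is offered. It thought that the carbon-carbon cleavage would come after the hydrogen transfer, so that the path would run in two stages through one transition state.

B: Then the conventions, before any number.

A: For energies, what follows is electronic energy at B3LYP-D3(BJ)/def2-SVP in the gas phase wherever nothing else is named, with each barrier counted from the minimum at the reactant end of the path. For the bonds, bond orders are Wiberg bond orders in the IAO basis.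

B: Where do the four bonds of the ring stand at the top of the path?

A: Look at the two hydrogens and at the gap between C8 and C1: 54% into the stretch of the path in which the bonds change, the electronic energy at B3LYP-D3(BJ)/def2-SVP in the gas phase stands at 89.7 kcal/mol above the minimum at the reactant end of the path; H4-H8 is 0.95 Å long (bond order 0.54), C8-H8 is 1.49 Å long (0.39), C4-H4 is 1.76 Å long (0.26), C8-C1 is 2.29 Å long (0.31).

B: That is the saddle point itself?

A: Yes, the transition state comes at 54% of the stretch of the path in which the bonds change. On its position, the blind forecast that the transition state would be late holds: judged by how far the bond changes have come, the transition state is late.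

B: How high is the climb, then?

A: The path's own level yields a barrier of 89.7 kcal/mol in electronic energy above the minimum at the reactant end of the path at B3LYP-D3(BJ)/def2-SVP in the gas phase. A single-point energy on the same geometry comes out as a barrier of 99.5 kcal/mol in electronic energy above the minimum at the reactant end of the path at ωB97M-V/def2-TZVP//B3LYP-D3(BJ)/def2-SVP in the gas phase.

B: Against the estimate?

A: The blind forecast of 80.0 kcal/mol for the barrier in electronic energy above the minimum at the reactant end of the path at B3LYP-D3(BJ)/def2-SVP in the gas phase came out 9.7 kcal/mol too low.

B: Now the hydrogens. Which of C4-H4 and H4-H8 moves when?

A: For the breaking bond, C4-H4 reaches half of its change at 47% of the stretch of the path in which the bonds change, and for the new one, H4-H8 reaches half of its change at 52% of that stretch. The verdict on sequence: the blind forecast that C4-H4 would change before H4-H8 along the path has the numbers leaning for it: they put C4-H4 ahead, though not by enough on every measure for a firm call.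

B: And the carbon-carbon bond, does it wait for a stage of its own?

A: In the calculation C8-C1 reaches half of its change at 43% of the stretch of the path in which the bonds change. That is ahead of H4-H8, so the guess that the carbon-carbon cleavage would come after the hydrogen transfer does not hold. As to the shape of the path, the blind forecast that the path would run in two stages does not hold: along the path the bonds change in one stage.

B: What is left to see beyond the saddle point?

A: The three fragments at the end of the stretch, with the hydrogen molecule next to C8 and C4: 100% into the stretch of the path in which the bonds change, the electronic energy at B3LYP-D3(BJ)/def2-SVP in the gas phase stands at 74.4 kcal/mol above the minimum at the reactant end of the path; H4-H8 is 0.78 Å long (bond order 0.91), C8-H8 is 2.05 Å long (0.08), C4-H4 is 2.68 Å long (0.01), C8-C1 is 2.56 Å long (0.07).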